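In `CC(C)(O)C(O)/[NH+:2]=[C-:3]/C.[CH4:4]>>CC(C)(O)C(O)[NH:2][CH:3](C)[CH3:4]`, I count the bonds. C3-H4 and C3-C4 form, C4-H4 breaks, and C3-N2 drops to a single bond. So two bonds form and one breaks. C3 ends the step with both C4 and the former H4 on it. I name the molecules now: partner A is `C/[C-:3]=[NH+:2]/C(O)C(C)(C)O`, which bears N2 and C3, and partner B is `[CH4:4]`, which bears C4 and H4.

What sits around the reacting atoms? C3 carries a methyl group and is joined to N2. As drawn, C3 bears a negative sign and N2 a positive sign. N2 also holds a hydrogen and a carbon with a hydroxyl group. Next along stands a carbon with two methyl groups and a second hydroxyl group. C4 carries hydrogens alone.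

That gives me my questions. Do the bonds change in one stage or in two? How far has each come at the transition state? Which partner gives electrons? What does the bending cost? How high is the barrier?

I go to the saddle point. There C3, C4 and H4 form a ring of three atoms, and C3-N2 lies outside it. The optimised structure has 1.18 Å for C3-H4 and 2.36 Å for C3-C4 and 1.55 Å for C4-H4 at the transition state. For scale I take C4-H4 measuring 1.10 Å at the reactant end of the path. On the product side I take C3-H4 measuring 1.10 Å at the product end of the path and C3-C4 measuring 1.54 Å.

Lengths alone leave progress open, so I turn to bond orders, and by bond order is meant the Wiberg bond order in the IAO basis, by charge the IAO charge, at B3LYP-D3(BJ)/def2-SVP. In the calculation, C3-H4 stands at 73% of its change in bond order at the transition state, and C4-H4 stands at 73% of its change in bond order. For the carbon-carbon bond, C3-C4 stands at 50% of its change in bond order. I note that at the transition state, C3-C4 is less advanced than C3-H4. Is there a stop along the way? Along the path the bonds change in one stage. Where does the saddle point lie between the two ends? The transition state is late.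

What moves there? I find a single imaginary frequency of 1126i cm-1. C4-H4 makes up 83% of the stretching of the three forming and breaking bonds in the imaginary mode.

Now the electrons. I set the two pairings of orbitals side by side. The gap from the HOMO of partner B to the LUMO of partner A at B3LYP-D3(BJ)/def2-SVP, 10.8 eV, is larger than the gap from the HOMO of partner A to the LUMO of partner B at B3LYP-D3(BJ)/def2-SVP, 7.0 eV. The charges settle the direction: partner A has given up 0.05 e of charge at the transition state, and partner B has taken up 0.05 e of charge at the transition state.

Energies come next, and energies are given in electronic energy at ωB97M-V/def2-TZVP//B3LYP-D3(BJ)/def2-SVP in the gas phase, unless something else is named, and a barrier is counted from the separated molecules. What does it cost to bend each partner into shape? The electronic distortion energy of partner A at B3LYP-D3(BJ)/def2-SVP in the gas phase, 11.7 kcal/mol, is smaller than that of partner B, 37.5 kcal/mol. Against that stands an electronic interaction energy of -16.5 kcal/mol between the two distorted partners at the transition state at B3LYP-D3(BJ)/def2-SVP in the gas phase. I check the balance: the 11.7 kcal/mol of electronic energy to distort partner A, the 37.5 kcal/mol of electronic energy to distort partner B and the electronic interaction energy of -16.5 kcal/mol between them add up to the barrier of 32.7 kcal/mol in electronic energy above the separated molecules at B3LYP-D3(BJ)/def2-SVP in the gas phase.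

One number remains, the height of the step. I finish with a 39.3 kcal/mol barrier in electronic energy above the separated molecules at ωB97M-V/def2-TZVP//B3LYP-D3(BJ)/def2-SVP in the gas phase.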